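Which bonds have to be made in `C/[N:7]=[N+:8](\C)[N-:2]C.C1CC1[C:9]#[CH:5]>>C[N:7]1[N:8](C)[N:2](C)[C:9](C2CC2)=[CH:5]1`? Two bonds form: N7-C5 and N2-C9, each joining a nitrogen of the one molecule to a carbon of the other. And what becomes of the bonds already there? No bond breaks in this drawing. N7-N8, a double bond on the left, drops to a single bond, and C5-C9, a triple bond on the left, becomes a double bond on the right. N8-N2 is drawn as a single bond on both sides.

Now the two molecules. The one on the left, `C/[N:7]=[N+:8](\C)[N-:2]C`, is an open chain of three nitrogens in the sequence N7, N8, N2. N8 stands in the middle and carries the formal positive charge, and N2, at one end of the chain, carries the formal negative charge. The other molecule, `[CH:5]#[C:9]C1CC1`, is an alkyne with one end open: C5 carries a hydrogen, and C9 carries a cyclopropyl group, a ring of three carbons.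

The step drawn here, read from left to right, is a 1,3-dipolar cycloaddition of an azimine to an alkyne.

What does each reacting atom bear? Each of the three nitrogens, N7, N8 and N2, carries one methyl group, so the chain has a methyl group at both ends and one in the middle. On the alkyne the two ends differ, with the hydrogen on C5 and the cyclopropyl group on C9. Which end goes to which nitrogen? The drawing tells you: C5, with its hydrogen, is joined to N7, and C9, with its cyclopropyl group, is joined to N2.

The product, `C[N:7]1[CH:5]=[C:9](C2CC2)[N:2](C)[N:8]1C`, is a ring of five atoms: N7, N8, N2, C9 and C5 in that sequence around the ring, three nitrogens in a row and two carbons. All three methyl groups stay on their nitrogens, the cyclopropyl group stays on C9, and the formal charges are gone. At the saddle point the reacting atoms form a ring of five atoms. How far along the path from the complex to the product does that saddle point lie?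

A bond's progress is the share made of its change in Wiberg bond order from end to end of the path; the energies, electronic, in the gas phase, at B3LYP-D3(BJ)/def2-SVP, count from the complex of the two partners. 22.1 kcal/mol is the barrier, -39.8 kcal/mol the reaction energy. The saddle point has N7-C5 at 2.08 Å (bond order 0.38) and N2-C9 at 2.22 Å (bond order 0.31). At the saddle point the two forming bonds have come 33% of their way on the mean; its class, 158 steps computed alike, has a median of 30%, with eight of ten from 28% to 32%: this step lies at the upper edge of that span, within a point of its end. Of these steps the half with a reaction energy of -51.5 kcal/mol or under has its saddle points at a median of 29%, the other half at 30%: within a point of each other: in this class the two halves do not part; this step is of the less downhill half. Its class beside two others computed alike, in the order of their median reaction energies; each gives that median and the median of how far the bonds have come at the saddle points: this step's class, 158 steps: -51.5 kcal/mol, 30%; a 1,3-dipolar cycloaddition of a sulfine (a thiocarbonyl oxide) to an alkene, 299 steps: -30.6 kcal/mol, 37%; a cheletropic loss of sulfur dioxide from a 3-sulfolene to a diene, 408 steps: +1.1 kcal/mol, 54%. On a next step of this step's class allow for 2 points to either side of the class's median: eight of ten or more of its steps lie within that. At the more reliable ωB97M-V/def2-TZVP the median reaction energy for the 1,3-dipolar cycloaddition of a sulfine to an alkene would be about -27 kcal/mol in place of -30.6 kcal/mol. At ωB97M-V/def2-TZVP the median reaction energy for the cheletropic loss of sulfur dioxide from a 3-sulfolene to a diene would be about +14 kcal/mol in place of +1.1 kcal/mol.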